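Take `CC[C:6]#[N+:1][C-:8](C)C.CCC[C:5]#[N:7]>>CCC[C:5]1=[N:7][C:8](C)(C)[N:1]=[C:6]1CC`: C6-C5 has to form, C8-N7 has to form, and as drawn no bond breaks. C5-N7 drops to a double bond, and so does N1-C6. The product is a ring of five atoms. As drawn, from left to right, this step is a 1,3-dipolar cycloaddition of a nitrile ylide to a cyano group.

Before anyone quotes a barrier for this step, three things have to be known. Which kind of energy is meant? From which starting point is it counted? And how far does the answer move when either choice is changed? A convention comes first: the setting, unless another is named: electronic energy, ωB97M-V/def2-TZVP//B3LYP-D3(BJ)/def2-SVP, the gas phase, with a barrier measured from the separated molecules. Under it, the step has a 3.2 kcal/mol barrier above the separated molecules, in electronic energy at ωB97M-V/def2-TZVP//B3LYP-D3(BJ)/def2-SVP in the gas phase.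

Bare electronic energy leaves out the vibrations, and a sceptic asks for them next. With zero-point energy, the step has a 4.3 kcal/mol barrier above the separated molecules, in electronic energy with zero-point energy at ωB97M-V/def2-TZVP//B3LYP-D3(BJ)/def2-SVP in the gas phase. Enthalpy is the next kind to check, and the step has a 3.9 kcal/mol barrier above the separated molecules, in enthalpy at ωB97M-V/def2-TZVP//B3LYP-D3(BJ)/def2-SVP in the gas phase.

Free energy asks for two further decisions: how the soft vibrations are treated, and which standard state applies. Starting with harmonic vibrations and the pressure standard state, the step has a 16.8 kcal/mol barrier above the separated molecules, in free energy (harmonic, 1 atm) at ωB97M-V/def2-TZVP//B3LYP-D3(BJ)/def2-SVP in the gas phase. The treatment of low modes after Grimme gives each vibration an entropy between that of a harmonic oscillator and that of a free rotor, the softer the vibration the nearer to the rotor, while zero-point energy and enthalpy stay harmonic. With that treatment, the step has a 17.7 kcal/mol barrier above the separated molecules, in free energy (low modes after Grimme, 1 atm) at ωB97M-V/def2-TZVP//B3LYP-D3(BJ)/def2-SVP in the gas phase. Now the standard state changes to the concentration scale, and the harmonic treatment gives a 14.9 kcal/mol barrier above the separated molecules, in free energy (harmonic, 1 M) at ωB97M-V/def2-TZVP//B3LYP-D3(BJ)/def2-SVP in the gas phase. Grimme's treatment on that scale gives a 15.8 kcal/mol barrier above the separated molecules, in free energy (low modes after Grimme, 1 M) at ωB97M-V/def2-TZVP//B3LYP-D3(BJ)/def2-SVP in the gas phase.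

What about the starting point? The two partners can also sit together in a complex, the minimum at the reactant end of the path, and that minimum is a zero of its own. Counted from it, the step has a 12.0 kcal/mol barrier above the complex of the two partners, in electronic energy at ωB97M-V/def2-TZVP//B3LYP-D3(BJ)/def2-SVP in the gas phase. Free energy from that same zero gives a 13.5 kcal/mol barrier above the complex of the two partners, in free energy (harmonic, 1 M) at ωB97M-V/def2-TZVP//B3LYP-D3(BJ)/def2-SVP in the gas phase.

How far apart do the two zeros lie at the level of the geometries? Counted from the complex of the two partners the barrier in electronic energy at B3LYP-D3(BJ)/def2-SVP in the gas phase is 10.3 kcal/mol higher than counted from the separated molecules. One caution: in a basis of this size each partner borrows the other's basis functions once the two are close, which lowers the complex and the transition state by a few kcal/mol against the separated molecules (basis-set superposition).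

Where does the step lead, once the ring has closed? The step shows a reaction energy that comes to -51.7 kcal/mol between the minima at the two ends of the path, in electronic energy at B3LYP-D3(BJ)/def2-SVP in the gas phase. The step has a reaction energy that comes to -56.5 kcal/mol between the minima at the two ends of the path, in electronic energy at ωB97M-V/def2-TZVP//B3LYP-D3(BJ)/def2-SVP in the gas phase.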